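`c1ccc([N-:5][N+:2]#[CH:6])cc1.C[C:4]#[C:7]c1ccoc1>>C[c:4]1[cH:6][n:2][n:5](-c2ccccc2)[c:7]1-c1ccoc1`

`Cl[C:6]#[N+:2][N-:5]c1ccccc1.C[C:4]#[C:7]c1ccoc1>>C[c:4]1[c:6](Cl)[n:2][n:5](-c2ccccc2)[c:7]1-c1ccoc1`

Taken from left to right as drawn, the one reaction is a 1,3-dipolar cycloaddition of a nitrile imine to an alkyne and so is the other.

The hydrogen member and the chloro member start from the same alkyne and carry the same phenyl group on N5. On the left-hand side of each stand two molecules. One is the nitrile imine, a chain of the three atoms C6, N2 and N5, with a triple bond C6-N2, a positive charge on N2 and a negative charge on N5. The other is the alkyne, whose triple bond C4-C7 has a methyl group on C4 and a furan ring on C7. Each right-hand side holds one molecule, a pyrazole: a ring of the five atoms C4, C6, N2, N5 and C7, with the two charges gone. Two bonds stand there that the left-hand side does not have: C6-C4 and N5-C7 form. No bond breaks. The triple bonds C6-N2 and C4-C7 are gone, and each of these atom pairs is now joined by a ring bond of the pyrazole. One group is changed from one member to the other: the hydrogen member has a hydrogen on C6, the chloro member a chlorine. On the left-hand side that group sits on the carbon end of the nitrile imine, directly on C6, an atom whose bonds change. On the right-hand side it sits on the same atom, now a ring carbon between N2 and C4, which holds one of the two new bonds.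

Neither the kind of energy nor the level changes: each number is an electronic reaction energy at B3LYP-D3(BJ)/def2-SVP; right-hand side less left-hand side, taken between the separate, relaxed molecules of the two sides: that is either member's reaction energy; a difference of 1.0 kcal/mol or less is too close to call; above that, the lower reaction energy is the more negative or less positive one; reactants and products keep their gas-phase structures, and the solvent model is applied to these in a single-point calculation.

In the gas phase the reaction energy of the hydrogen member is -103.1 kcal/mol and that of the chloro member -109.6 kcal/mol: the chloro member is lower in reaction energy by 6.5 kcal/mol.

In a conductor-like polarizable continuum model of toluene, -101.9 kcal/mol is computed as the reaction energy of the hydrogen member, -109.0 kcal/mol as that of the chloro member: a difference of 7.1 kcal/mol, and the chloro member lies lower.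

On paper, the chloro member's reaction forwards and the hydrogen member's backwards add up to an exchange, whose energy is the chloro member's reaction energy less the hydrogen member's.

The step from the gas phase to the conductor-like model of toluene changes the reaction energy of the hydrogen member by +1.2 kcal/mol and that of the chloro member by +0.6 kcal/mol: the difference goes from -6.5 kcal/mol to -7.1 kcal/mol, a change of 0.6 kcal/mol.

For 114 pairs from 136 reactions of the class, the median shift of a reaction energy is 0.8 kcal/mol in size, the median change of a difference 0.3 kcal/mol; eight in ten differences change by 0.7 kcal/mol or less; a lower member is named in the gas phase in 87 pairs; in the conductor-like model of toluene that member stays lower in 83, gives way in none, and the call is too close in 4; this pair is part of that count.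

For one more pair from the class, the difference in the gas phase serves as the estimate in the conductor-like model of toluene, to within 0.7 kcal/mol eight times out of ten; of the 87 ranked pairs the ranking survives in 83; single reaction energies are shifted at least twice as much, 0.8 kcal/mol against 0.3 kcal/mol in the median; the accuracy of the continuum model is not what these counts test.

This pair's own difference changes by 0.6 kcal/mol between the two settings, within the rule's 0.7 kcal/mol; in the gas phase as in the conductor-like model of toluene, the lower reaction energy belongs to the chloro member.

How often such an estimate holds was counted on some computed cases of the class; for further cases it may hold less often.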